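A: The structures are `C1(N([C@]([C:9]([O-:7])=O)(C1)Cc1ccccc1)C(=O)N[C@H](C)c1ccccc1)=O.c1cc(ccc1F)[CH2:2][Br:6]>>c1c(ccc(F)c1)[CH2:2][O:7][C:9](=O)[C@]1(N(C(C1)=O)C(N[C@@H](c1ccccc1)C)=O)Cc1ccccc1.[Br-:6]`. The forecaster reasoned that O7 would attack C2 from the side opposite Br6.

B: In kind, the step is a substitution of halide by a carboxylate. What would set the height of the barrier?

A: The forecaster thought the carboxylate would be a weakened nucleophile. The nearby acyl groups should reduce its charge density. The urea nitrogen-hydrogen group should tie it up too, and that contact would have to loosen as O7 reached C2. Both effects were expected to raise the barrier a little.

B: Would anything pull the other way?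

A: The forecaster argued that C2 would be a favourable centre. The ring should conjugate with the p-like orbital developing there. The forecaster inferred one barrier figure from these opposing effects.

B: And what would the two changing bonds look like at the transition state?

A: The forecaster pictured a loose transition state with both partial bonds long. It reasoned that the carboxylate would be a much stronger base than bromide, so the transition state should come somewhat early. C2-Br6 was expected to stretch clearly beyond its normal length, and O7-C2 was expected to stay short of completion.

B: Now the calculation, please.

A: The source of both geometries and energies is OrbMol v2 (a neural network potential). Here, values are gas-phase free energy (298 K, 1 atm, low modes treated after Grimme), counted from the complex of both partners, unless noted. The climb comes out as a barrier of 15.7 kcal/mol. The blind forecast of 13.0 kcal/mol for the barrier came out 2.7 kcal/mol too low. The barrier is that of one starting conformer.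

B: What does the geometry around C2 show?

A: The atoms O7, C2 and Br6 span an angle O7-C2-Br6 of 166° in the transition state.

B: How far have the bonds changed there?

A: Here, GFN2-xTB gave both the charges and the Wiberg bond orders. The saddle point pairs an O7-C2 bond order of 0.29 at the saddle point with a C2-Br6 bond order of 0.49. Inside the carboxylate there is a C9-O7 bond order of 1.43.

B: What about charge between the two molecules?

A: The substrate has given up charge at the transition state, and the fluorobenzyl bromide has taken up charge at the saddle point.

B: Now the distances. Take C2-Br6, the bond that breaks.

A: The computation shows a C2-Br6 length of 1.99 Å at the path's reactant end and a C2-Br6 distance of 2.50 Å in the transition state. The guess of 2.38 Å for C2-Br6 came out 0.12 Å too short.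

B: And O7-C2, the bond that forms?

A: The new ester linkage pairs an O7-C2 distance of 1.45 Å in the path's last minimum with O7-C2 of length 2.03 Å in the transition state. The forecast of 2.05 Å for O7-C2 turned out 0.02 Å too long. The potential was trained to match ωB97M-V/def2-TZVPD.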